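`C=CC[N+:3](=[CH2:5])[O-:6].CC(=O)[C:7]#[CH:9]`

Which bonds have to be made, and which broken, between C5, C9, O6 and C7 in `C=CC[N+:3](=[CH2:5])[O-:6].CC(=O)[C:7]#[CH:9]>>C=CC[N:3]1[CH2:5][CH:9]=[C:7](C(C)=O)[O:6]1`?

The step drawn here, read from left to right, is a 1,3-dipolar cycloaddition of a nitrone to an alkyne.

Which bonds change as drawn? Two bonds form: C5-C9 and O6-C7. No pair of atoms loses its bond altogether. C5-N3 drops to a single bond, and C9-C7 drops to a double bond.

What are the two molecules on the left? The nitrone `C=CC[N+:3](=[CH2:5])[O-:6]` has N3 joined to C5 by a double bond and to O6 by a single bond. N3 bears the formal positive charge and an allyl group, O6 the formal negative charge, and C5 two hydrogens. The reacting ends of this molecule, C5 and O6, stand on either side of N3. The alkyne `[CH:9]#[C:7]C(C)=O` has a triple bond between C7 and C9. C9 is the terminal carbon, with one hydrogen, and C7 carries an acetyl group.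

What stands on the right? The product `C=CC[N:3]1[CH2:5][CH:9]=[C:7](C(C)=O)[O:6]1` is neutral, with a five-membered ring. In that ring N3 carries the allyl group and is bonded to C5 and O6; C5 is a methylene carbon bonded to C9; C9 bears one hydrogen; C7 bears the acetyl group and is bonded to O6.

A reaction energy is the difference between the separate, relaxed molecules of the two sides; all energies are electronic energies in the gas phase; the geometries come from B3LYP-D3(BJ)/def2-SVP and stay the same at both levels.

From M06-2X/def2-TZVP to ωB97M-V/def2-TZVP this step's reaction energy goes from -52.9 kcal/mol to -54.6 kcal/mol, a shift of -1.7 kcal/mol.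

For this class (416 counted steps), the shift has a median of -2.8 kcal/mol, eight of ten from -3.7 kcal/mol to -1.9 kcal/mol; this step, one of those counted, lies over that span.

On a further step of the class, the reaction energy at ωB97M-V/def2-TZVP is estimated as the one at M06-2X/def2-TZVP less 2.8 kcal/mol, usually to within 0.9 kcal/mol, as far as that span reaches from the median; that margin is on the change of level alone.

Worked on this step, -52.9 kcal/mol less 2.8 kcal/mol makes -55.7 kcal/mol; the calculation at ωB97M-V/def2-TZVP has -54.6 kcal/mol, a gap of 1.1 kcal/mol, outside the margin.

How often such an estimate holds was counted on some computed cases of the class; for further cases it may hold less often.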